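Which bonds have to be made and broken in `CC[B:5](CC)[C@@H:8]1[CH:3]=[CH:4][C:7](C(F)F)=[CH:2]1>>CC[B:5](CC)[C@H:3]1[CH:8]=[CH:2][C:7](C(F)F)=[CH:4]1`? B5-C3 forms and B5-C8 breaks. The labels need careful reading: the boron atom, carrying its two ethyl groups, stands on C8 on the left and on C3 on the right, and C8 and C3 are neighbours in a ring of five carbons. Inside that ring, C8-C2 rises to a double bond, C4-C7 rises to a double bond, C3-C4 drops to a single bond and C7-C2 drops to a single bond. The difluoromethyl group stays on C7 on both sides.

The step drawn here, read from left to right, is a [1,5]-sigmatropic shift of a boryl group around a cyclopentadiene ring. The two sides of this step are mirror images of one molecule, which a drawing without stereo marks does not show: the step is degenerate.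

What has to be known before a barrier can be trusted as a number? The geometry, to start with: the saddle point and the minima on both sides were optimised at B3LYP-D3(BJ)/def2-SVP, and every other level here is a single point on those geometries. The convention needs stating too: the level is B3LYP-D3(BJ)/def2-SVP in the gas phase, the energies are given in electronic energy and a barrier is counted from the reactant at its lowest located minimum, unless something else is named. Three questions stay open. What does each change of level do to the barrier? What value does the barrier have at each level? And what reaction energy does each level give?

Take the changes of level by name, beginning with the level that shares its functional's name with the geometry's own: from B3LYP-D3(BJ)/def2-SVP to B3LYP/6-31G(d)//B3LYP-D3(BJ)/def2-SVP the barrier, counted from the reactant at its lowest located minimum, moves by 0.4 kcal/mol: the two values count as about the same (this shift includes the effect of dropping the dispersion correction); both barriers are in electronic energy in the gas phase. A second name enters next, and it comes with two basis sets. With the first of them, from B3LYP-D3(BJ)/def2-SVP to M06-2X/6-31G(d)//B3LYP-D3(BJ)/def2-SVP the barrier, counted from the reactant at its lowest located minimum, falls by 2.2 kcal/mol; both barriers are in electronic energy in the gas phase. With the second, from B3LYP-D3(BJ)/def2-SVP to M06-2X/6-311+G(d,p)//B3LYP-D3(BJ)/def2-SVP the barrier, counted from the reactant at its lowest located minimum, moves by 0.7 kcal/mol: the two values count as about the same; both barriers are in electronic energy in the gas phase. A third name closes the list: from B3LYP-D3(BJ)/def2-SVP to PBE0-D3(BJ)/def2-TZVP//B3LYP-D3(BJ)/def2-SVP the barrier, counted from the reactant at its lowest located minimum, falls by 1.3 kcal/mol; both barriers are in electronic energy in the gas phase.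

Those are changes; what are the values themselves? The geometry's own level has a barrier of 4.5 kcal/mol in electronic energy above the reactant at its lowest located minimum at B3LYP-D3(BJ)/def2-SVP in the gas phase. The calculation then offers a barrier of 4.9 kcal/mol in electronic energy above the reactant at its lowest located minimum at B3LYP/6-31G(d)//B3LYP-D3(BJ)/def2-SVP in the gas phase. The second name brings a barrier of 2.3 kcal/mol in electronic energy above the reactant at its lowest located minimum at M06-2X/6-31G(d)//B3LYP-D3(BJ)/def2-SVP in the gas phase. Its other basis set brings a barrier of 3.8 kcal/mol in electronic energy above the reactant at its lowest located minimum at M06-2X/6-311+G(d,p)//B3LYP-D3(BJ)/def2-SVP in the gas phase. The list closes with a barrier of 3.2 kcal/mol in electronic energy above the reactant at its lowest located minimum at PBE0-D3(BJ)/def2-TZVP//B3LYP-D3(BJ)/def2-SVP in the gas phase.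

One question remains: what lies between the two ends of the step? The geometry's own level returns a reaction energy that comes to 0.0 kcal/mol in electronic energy between the reactant and the product, each at its lowest located minimum at B3LYP-D3(BJ)/def2-SVP in the gas phase. The next level returns a reaction energy that comes to 0.0 kcal/mol in electronic energy between the reactant and the product, each at its lowest located minimum at B3LYP/6-31G(d)//B3LYP-D3(BJ)/def2-SVP in the gas phase. The second name brings a reaction energy that comes to 0.0 kcal/mol in electronic energy between the reactant and the product, each at its lowest located minimum at M06-2X/6-31G(d)//B3LYP-D3(BJ)/def2-SVP in the gas phase. Its other basis set brings a reaction energy that comes to -0.1 kcal/mol in electronic energy between the reactant and the product, each at its lowest located minimum at M06-2X/6-311+G(d,p)//B3LYP-D3(BJ)/def2-SVP in the gas phase. The third name brings a reaction energy that comes to -0.1 kcal/mol in electronic energy between the reactant and the product, each at its lowest located minimum at PBE0-D3(BJ)/def2-TZVP//B3LYP-D3(BJ)/def2-SVP in the gas phase.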